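`CC[C:7]#[N+:5][CH2-:8].C[C:2](C)=[CH:4]C(=O)C(F)(F)F>>CC[C:7]1=[N:5][CH2:8][C:2](C)(C)[C@@H:4]1C(=O)C(F)(F)F`

`CC[C:7]#[N+:5][CH2-:8].C[C:2](C)=[CH:4]C(F)(F)F>>CC[C:7]1=[N:5][CH2:8][C:2](C)(C)[C@H:4]1C(F)(F)F`

The pair shown is made of two reactions of a single class: each time, from left to right as drawn, a 1,3-dipolar cycloaddition of a nitrile ylide to an alkene.

Both reactions share their nitrile ylide, in which C7 carries an ethyl group and is triple-bonded to N5, with a positive charge on N5 and a negative charge on the methylene carbon C8. The second molecule on the left-hand side of each reaction is an alkene with the double bond C4-C2: C2 carries two methyl groups, and C4 carries a hydrogen and one further group. On the right-hand side stands a single molecule with a five-membered ring. Its ring atoms, in order, are C7, N5, C8, C2 and C4. The right-hand side has two bonds that the left-hand side lacks: C7-C4 and C8-C2 are new. C4-C2 drops to a single bond. The carbon-nitrogen triple bond is gone, with a carbon-nitrogen double bond in the ring in its place, and the two formal charges of the ylide are gone as well.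

The one changed group stands on C4. In the trifluoroacetyl member it is the trifluoroacetyl group, joined through its carbonyl carbon; in the trifluoromethyl member it is the trifluoromethyl group, joined through its own carbon. On the left-hand side the group sits directly on C4, an alkene carbon whose bonds change. On the right-hand side it sits on the same atom, now a ring carbon bonded to C7 and C2. The fluorines, and in the trifluoroacetyl member the carbonyl oxygen, lie further off.

Two reaction energies within 1.0 kcal/mol of each other are too close to call; otherwise the more negative one is named as the lower; the four reaction energies are electronic energies, computed for the gas phase; reactants and products keep the structures optimised at B3LYP-D3(BJ)/def2-SVP, at whichever level their energy is computed; both reaction energies are defined alike: the difference between the separate, relaxed molecules of the two sides, with the left-hand side subtracted.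

The reaction energies at B3LYP-D3(BJ)/def2-SVP are -65.3 kcal/mol (the trifluoroacetyl member) and -71.8 kcal/mol (the trifluoromethyl member); the difference comes to 6.5 kcal/mol, and the lower value belongs to the trifluoromethyl member.

Taken at B3LYP-D3(BJ)/def2-TZVP, the reaction energy is -59.0 kcal/mol in the trifluoroacetyl member's case and -63.8 kcal/mol in the trifluoromethyl member's; the difference comes to 4.8 kcal/mol, and the lower value belongs to the trifluoromethyl member.

Run the trifluoromethyl member's reaction forwards and the trifluoroacetyl member's backwards, on paper: the energy of that exchange is the trifluoromethyl member's reaction energy less the trifluoroacetyl member's.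

As the level changes, the trifluoroacetyl member's reaction energy shifts by +6.3 kcal/mol, the trifluoromethyl member's by +8.0 kcal/mol; that takes the difference from -6.5 kcal/mol to -4.8 kcal/mol: a change of 1.7 kcal/mol.

From 315 reactions of this class 328 pairs were formed and counted: 0.5 kcal/mol is the median size of a difference's change, 5.0 kcal/mol that of a reaction energy's shift; in eight pairs out of ten the change is 1.1 kcal/mol or less; for the 225 pairs that can be ranked at B3LYP-D3(BJ)/def2-SVP, the ranking at B3LYP-D3(BJ)/def2-TZVP is the same in 195, reversed in none and too close to call in 30; this pair was itself counted for the class.

For one more pair from the class, the difference at B3LYP-D3(BJ)/def2-SVP is kept as the estimate at B3LYP-D3(BJ)/def2-TZVP, with 1.1 kcal/mol either way covering eight cases out of ten; in 195 of the 225 ranked pairs the lower member stays the same; single reaction energies are shifted at least twice as much, 5.0 kcal/mol against 0.5 kcal/mol in the median; agreement between the two settings is counted; the accuracy of either level is a separate matter.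

In this pair the difference changes by 1.7 kcal/mol, outside the rule's 1.1 kcal/mol; and the trifluoromethyl member keeps the lower reaction energy from B3LYP-D3(BJ)/def2-SVP to B3LYP-D3(BJ)/def2-TZVP.

How often such an estimate holds was counted on some computed cases of the class; for further cases it may hold less often.

On the same geometries the more reliable ωB97M-V/def2-TZVP gives reaction energies of -72.8 kcal/mol for the trifluoroacetyl member and -77.4 kcal/mol for the trifluoromethyl member.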